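Question: for the addition of `CC(=O)[N-:8][N+:2](C)=[CH2:5]` to `COC(=O)[CH:6]=[CH2:1]`, what does "the barrier" of the single saddle point amount to, and how does the figure depend on the level of theory?

Answer. Begin with the bonds. C5-C6 forms and N8-C1 forms, which joins the two ends of the first molecule to the two alkene carbons of the acrylate. C5-N2 drops to a single bond, and C6-C1 drops to a single bond. The atoms C5, N2 and N8 of the one reactant and C6 and C1 of the other thereby become members of a ring, and the product is `COC(=O)[C@@H:6]1[CH2:5][N:2](C)[N:8](C(C)=O)[CH2:1]1`. As drawn, this product has a five-membered ring in which C6 carries the ester group, N2 a methyl group and N8 the acetyl group. The transition state located for this step has the exo shape, with the ester carbonyl group s-cis to the reacting C6-C1 double bond.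

What remains open is a matter of energy. How high does the saddle point lie above the starting materials? Does one set of geometries give one figure, or several, when the energy is evaluated at other levels?

A convention has to be fixed for this: barriers are counted from the separated molecules; unless something else is named they are given in electronic energy, in the gas phase, at ωB97M-V/def2-TZVP//B3LYP-D3(BJ)/def2-SVP. With it, the calculation gives a barrier in electronic energy above the separated molecules at ωB97M-V/def2-TZVP//B3LYP-D3(BJ)/def2-SVP in the gas phase that comes to 6.1 kcal/mol.

Now the same geometries are kept and only the level of the energy is changed. Set side by side, the barrier in electronic energy above the separated molecules in the gas phase, always with the saddle point and the minima on both sides as optimised at B3LYP-D3(BJ)/def2-SVP, comes to 0.9 kcal/mol at B3LYP-D3(BJ)/def2-SVP, 1.5 kcal/mol at B3LYP-D3(BJ)/6-31G(d), 3.4 kcal/mol at ωB97X-D/def2-SVP and 6.1 kcal/mol at ωB97M-V/def2-TZVP.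

Each of the other levels can be held against the geometry's own level. For the change of basis set alone, going from B3LYP-D3(BJ)/def2-SVP to B3LYP-D3(BJ)/6-31G(d)//B3LYP-D3(BJ)/def2-SVP, in electronic energy in the gas phase, moves the barrier, counted from the separated molecules, by 0.6 kcal/mol, which counts as about the same. For the change of functional, going from B3LYP-D3(BJ)/def2-SVP to ωB97X-D/def2-SVP//B3LYP-D3(BJ)/def2-SVP, in electronic energy in the gas phase, raises the barrier, counted from the separated molecules, by 2.6 kcal/mol.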